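In `N[C:1](=[O:4])[C:2](O)=[C:7](O)O>>N[C:1]1=[C:2](O)[C:7](O)(O)[O:4]1`, C1 carries an amino group and a double bond to O4, C2 carries a hydroxyl group, and C7 carries two hydroxyl groups, with a double bond between C2 and C7. The steps classed with this one are steps that start from one molecule, taken from a public data set and computed anew; they share one pattern of bonds with it: a carbon-oxygen bond forms, a carbon-carbon single bond becomes a double bond, a carbon-carbon double bond becomes a single bond and a carbon-oxygen double bond becomes a single bond. For the class it counts which bonds change and which of them share an atom, nothing else in the molecule; no member has more than 9 non-hydrogen atoms.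

What kind of molecule is the reactant? It is an open chain of three carbons. C1, with O4 and the amino group, is the carbon of a primary amide group, and it stands directly on C2, one end of the carbon-carbon double bond. The other end of that double bond, C7, holds both of the geminal hydroxyl groups.

Which bonds change? C7-O4 forms. C7-C2 drops to a single bond, C2-C1 rises to a double bond, and C1-O4 drops to a single bond. All four bonds lie among C1, C2, C7 and O4, and each of these atoms stands in two of them.

What is new in the product, `N[C:1]1=[C:2](O)[C:7](O)(O)[O:4]1`? It has a ring of four atoms, in which O4 links C1 to C7 and the carbon-carbon double bond runs between C1 and C2. C7 now holds O4, C2 and its two hydroxyl groups by four single bonds.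

On geometries from B3LYP-D3(BJ)/def2-SVP throughout: electronic energies in the gas phase, with barriers from the minimum at the reactant end of the path. From M06-2X/def2-TZVP to ωB97M-V/def2-TZVP this step's barrier goes from 57.7 kcal/mol to 54.7 kcal/mol: by -3.0 kcal/mol. Among the 123 steps of its class computed alike the median move is -2.5 kcal/mol; between -3.0 kcal/mol and -2.0 kcal/mol lie eight of ten: this step lies at the lower edge of that span. A next step of this class computed alike: its barrier at M06-2X/def2-TZVP plus the class's median, give or take 0.5 kcal/mol, is what to expect at ωB97M-V/def2-TZVP: it held in eight of ten or more of these steps. Taken as it is, this step's barrier at M06-2X/def2-TZVP misses the one at ωB97M-V/def2-TZVP by 3.0 kcal/mol; with the median added the sum reads 55.2 kcal/mol and misses by 0.5 kcal/mol: within the allowance. This step is one of the 123 steps counted.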